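`[CH:3]#[CH:9].C1CC([S:2][OH:8])C1>>C1CC([S@:2]([CH:9]=[CH2:3])=[O:8])C1`

`[CH:3]#[CH:9].Fc1c(F)c(F)c([S:2][OH:8])c(F)c1F>>Fc1c(F)c(F)c([S@@:2]([CH:9]=[CH2:3])=[O:8])c(F)c1F`

Each of the two reactions drawn here, read from left to right, is a syn addition of a sulfenic acid to an alkyne over five centres, giving the vinyl sulfoxide.

The cyclobutyl member and the pentafluorophenyl member share one partner and one reacting unit. The partner is acetylene, the two-carbon alkyne in which C3 and C9 are joined by a triple bond and each carry one hydrogen. The other molecule is a sulfenic acid: S2 is bonded to O8, O8 carries H8, and the second neighbour of S2 is a ring carbon of a substituent. In both members the reacting atoms are S2, O8, H8, C3 and C9. Two bonds form, C3-H8 and C9-S2, and one breaks, O8-H8. C3-C9, a triple bond in the alkyne, is a double bond in the product, and the sulfur-oxygen bond, drawn single in the acid, is drawn double there.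

The one group that is changed is the substituent on S2. In the cyclobutyl member it is a saturated four-membered carbon ring. In the pentafluorophenyl member it is a benzene ring with a fluorine on each of its five remaining carbons. Either group is attached directly to S2, an atom that gains a bond in the reaction, and no bond within either group forms or breaks. Each product is a vinyl sulfoxide: S2 carries O8, the unchanged group and a vinyl group attached through C9, and the terminal vinyl carbon C3 holds the former H8.

Two barriers that lie 1.0 kcal/mol or less apart count as too close to call; the geometries come from B3LYP-D3(BJ)/def2-SVP for both kinds of energy, the harmonic frequencies from the same level; a barrier means, for both members, the height above the separated molecules; the barriers are given at B3LYP-D3(BJ)/def2-SVP, in the gas phase, all of them; 298.15 K and 1 atm, ideal gas, are the conditions of the free energies; at the saddle point the two molecules move as one: of two molecules' translation and rotation only one molecule's is left, and the free energy counts that loss where the electronic energy does not. The barriers in electronic energy are 7.5 kcal/mol for the cyclobutyl member and 11.4 kcal/mol for the pentafluorophenyl member: the cyclobutyl member has the lower barrier, by 3.9 kcal/mol. In free energy the barrier is 16.7 kcal/mol for the cyclobutyl member and 19.9 kcal/mol for the pentafluorophenyl member: the two lie 3.2 kcal/mol apart, and the cyclobutyl member has the lower barrier. From electronic energy to free energy the cyclobutyl member's barrier moves by +9.2 kcal/mol and the pentafluorophenyl member's by +8.5 kcal/mol; with its sign, as the pentafluorophenyl member's barrier less the cyclobutyl member's, the gap reads +3.9 kcal/mol and then +3.2 kcal/mol: a move of 0.7 kcal/mol. With 274 pairs of 197 reactions of this class counted, a barrier's move has a median size of 10.3 kcal/mol, a gap's move one of 0.3 kcal/mol, and eight of ten gaps move by no more than 0.7 kcal/mol; among the 119 pairs with a called gap in electronic energy the order is the same in free energy for 101, the other way round for none and too close to call for 18; this pair is one of those counted. With a further pair of the class in view, the gap in free energy is usually found within 0.7 kcal/mol of the gap in electronic energy; a single barrier is another matter: its median move, 10.3 kcal/mol, is at least twice the gap's, 0.3 kcal/mol; how true the harmonic treatment is lies outside these numbers. For this pair the gap's move is 0.7 kcal/mol: within the 0.7 kcal/mol that covers eight cases of ten; the pair's order holds: the cyclobutyl member has the lower barrier in electronic energy and in free energy.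

How often such an estimate holds was counted on some computed cases of the class; for further cases it may hold less often.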